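Groups at the reacting atoms first, read straight off the drawing: `C[N-:2][N+:1]#[C:6]C(F)(F)F.CCCC[C:3]#[CH:7]>>CCCC[c:3]1[c:6](C(F)(F)F)[n:1][n:2](C)[cH:7]1`. As drawn, from left to right, this step is a 1,3-dipolar cycloaddition of a nitrile imine to an alkyne. On the left, `C[N-:2][N+:1]#[C:6]C(F)(F)F` is the nitrile imine: a methyl group sits on N2, which carries the formal negative charge; N1 beside it carries the formal positive charge; and a trifluoromethyl group sits on C6, the carbon of the triple bond to N1. The other reactant, `[CH:7]#[C:3]CCCC`, is a terminal alkyne: a butyl chain sits on C3, and C7 carries one hydrogen. On the right stands `CCCC[c:3]1[cH:7][n:2](C)[n:1][c:6]1C(F)(F)F`, a pyrazole with no formal charges, a five-membered ring that runs C3, C6, N1, N2, C7 and back to C3. Three of its ring atoms come from the nitrile imine and two from the alkyne. Two bonds are new: C6-C3 joins the carbon bearing the trifluoromethyl group to the carbon bearing the butyl chain, and N2-C7 joins the nitrogen bearing the methyl group to the carbon bearing the hydrogen. No bond breaks as drawn. C6-N1 and C3-C7 are drawn as triple bonds on the left and as ring bonds on the right. The energies are electronic, in the gas phase; each reaction energy is taken between the separate, relaxed molecules of the two sides; one set of geometries, optimised at B3LYP-D3(BJ)/def2-SVP, serves both levels. The reaction energy of this step is -109.0 kcal/mol at B3LYP/def2-SVP, -116.5 kcal/mol at B3LYP-D3(BJ)/def2-SVP; the shift is -7.5 kcal/mol. Among the 384 steps counted for this class, the median shift is -7.7 kcal/mol, with eight of ten between -9.7 kcal/mol and -5.3 kcal/mol; this step is among those counted and lies inside that span. For a further step in this class, take 7.7 kcal/mol off the value at B3LYP/def2-SVP, and the result estimates that step's reaction energy at B3LYP-D3(BJ)/def2-SVP, usually to within 2.4 kcal/mol (how far that span reaches from its median); the margin is on the shift between the two levels alone, not on how accurate either level is. This step by the rule: -109.0 kcal/mol less 7.7 kcal/mol comes to -116.7 kcal/mol; the calculation at B3LYP-D3(BJ)/def2-SVP has -116.5 kcal/mol; the difference, 0.2 kcal/mol, is inside the margin.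

How often such an estimate holds was counted on some computed cases of the class; for further cases it may hold less often.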